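Which bonds have to be made and which broken in this reaction: `C/[CH:9]=[CH:7]/[CH:1]=[CH2:6].CC1(C)CC(C)(C)[C:8]1=[S:2]>>CC1(C)CC(C)(C)[C:8]12[C@H:9](C)[CH:7]=[CH:1][CH2:6][S:2]2`?

The step drawn here, read from left to right, is a hetero-Diels-Alder reaction of a diene with a thiocarbonyl compound.

Two bonds form, C9-C8 and C6-S2, and no bond breaks outright. What gives way are double bonds: C9-C7, C1-C6 and C8-S2 each drop to a single bond, while C7-C1 rises to a double bond.

Now look at the two molecules. The diene `[CH2:6]=[CH:1]/[CH:7]=[CH:9]/C` is a chain of five carbons. A methyl group sits on C9, C9-C7 and C1-C6 are its double bonds, C7-C1 is the single bond between them, and C6 is a methylene end. The thiocarbonyl compound `CC1(C)CC(C)(C)[C:8]1=[S:2]` is a four-membered carbon ring. Its ring carbon C8 carries the double bond to sulfur, S2, and each of the two ring neighbours of C8 bears two methyl groups.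

The product `C[C@@H:9]1[CH:7]=[CH:1][CH2:6][S:2][C:8]12C(C)(C)CC2(C)C` has a new six-membered ring that contains S2. C8 is now a spiro carbon, bearing S2 and C9 beside its two neighbours in the four-membered ring. C9 bears its methyl group and one hydrogen, and the methylene carbon C6 is bonded to sulfur.

B3LYP-D3(BJ)/def2-SVP, gas phase, for energies, geometries and harmonic frequencies alike; in this class two molecules meet at the saddle point, and both barriers count from the separated molecules.

The energy that vibrations keep at absolute zero, the zero-point energy, differs between starting point and saddle point: that difference is added to the electronic barrier.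

The electronic barrier of this step, 17.4 kcal/mol, becomes 19.5 kcal/mol with zero-point energy: the correction amounts to +2.1 kcal/mol.

Four in five corrections among 148 counted steps of this class fall between +0.9 kcal/mol and +1.8 kcal/mol; the median is +1.4 kcal/mol; the step told here lies over that range.

The electronic barrier of a further step, raised by 1.4 kcal/mol, estimates the barrier with zero-point energy; the margin, 0.5 kcal/mol, was enough for at least four in five counted steps.

The rule's answer for this step is 18.8 kcal/mol, the calculated barrier 19.5 kcal/mol; they part by 0.7 kcal/mol: outside the margin.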